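Notes on two reactions: `CO/[CH:7]=[CH:2]/[CH2:8][B:9](F)F>>CO[C@@H:7]([CH:2]=[CH2:8])[B:9](F)F` for the methoxy member, `C[Si](C)(C)/[CH:7]=[CH:2]/[CH2:8][B:9](F)F>>C[Si](C)(C)[C@H:7]([CH:2]=[CH2:8])[B:9](F)F` for the trimethylsilyl member. As drawn, from left to right, either reaction is a 1,3-borotropic shift of an allylboron compound.

One swap separates the two structures: the methoxy member carries a methoxy group on C7, and the trimethylsilyl member carries a trimethylsilyl group on that atom. Everything else is common to both. Each reactant has a three-carbon allyl chain, C7, C2 and C8, with a double bond between C7 and C2. C8 is a methylene carbon and holds B9, a boron atom with two fluorines on it.

Both reactions make and break the same bonds. B9-C7 forms and B9-C8 breaks. C2-C7 drops to a single bond, and C8-C2 rises to a double bond. Keep in mind where the swapped group sits: directly on C7, an atom that gains a bond, and its own link to C7 stays intact. C2 is the next atom along, and C8 is the end of the chain.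

Each product has boron on C7, alongside a hydrogen, the swapped group and a vinyl group made of C2 and C8, with C8 now a methylene end. With those four different substituents, C7 is a stereocentre as drawn.

For either member a barrier is the height above the reactant at its lowest located minimum; the numbers compared are electronic energies at B3LYP-D3(BJ)/def2-SVP; the geometries come from the gas phase for both media; two barriers that lie 1.0 kcal/mol or less apart count as too close to call.

The methoxy member comes to a barrier of 40.3 kcal/mol in the gas phase, the trimethylsilyl member to one of 29.1 kcal/mol: the two lie 11.2 kcal/mol apart, and the trimethylsilyl member has the lower barrier.

The barriers in a conductor-like polarizable continuum model of acetonitrile are 37.9 kcal/mol for the methoxy member and 27.1 kcal/mol for the trimethylsilyl member; the trimethylsilyl member's is the lower by 10.8 kcal/mol.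

With the change of medium the methoxy member's barrier moves by -2.4 kcal/mol and the trimethylsilyl member's by -2.0 kcal/mol; taken as the trimethylsilyl member's barrier less the methoxy member's, the gap is -11.2 kcal/mol in the gas phase and -10.8 kcal/mol in the conductor-like model of acetonitrile, a move of 0.4 kcal/mol.

Among 90 counted pairs that 91 reactions of the class form, a gap moves by 0.2 kcal/mol in the median where a barrier moves by 0.5 kcal/mol (sizes alone), and by 0.4 kcal/mol or less in eight pairs of ten; the order that is called in the gas phase, in 56 pairs, stands in the conductor-like model of acetonitrile in 54, is turned round in none and is too close to call in 2; this pair is one of those counted.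

Should a further pair of this class come up, the estimate of the gap in the conductor-like model of acetonitrile is the gap in the gas phase, to within 0.4 kcal/mol in eight cases of ten; a barrier by itself moves by 0.5 kcal/mol in the median, at least twice as far as a gap (0.2 kcal/mol); none of these numbers says how accurate the continuum model is.

Worked on this pair: a move of 0.4 kcal/mol, within the allowance of 0.4 kcal/mol; the order of the two holds, with the trimethylsilyl member the lower in the gas phase as in the conductor-like model of acetonitrile.

How often such an estimate holds was counted on some computed cases of the class; for further cases it may hold less often.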